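What is the barrier of the step `[C@H]1(CC[N:3]([C@@H]2[C@H]1CCCC2)CCCNC(c1c(O)ccc(c1)C)=O)C.C=C[CH2:8][Br:6]>>C=C[CH2:8][N@@+:3]1(CCCNC(=O)c2cc(C)ccc2O)CC[C@@H](C)[C@@H]2CCCC[C@@H]21.[Br-:6]`, and which numbers can stand for it?

The bond N3-C8 forms and the bond C8-Br6 breaks. The substrate holds two fused six-membered rings. C8 is the methylene carbon of the allyl bromide, bonded to Br6 and to a carbon of the alkene. In the product N3 bears four carbon substituents and a positive formal charge, and Br6 is a bromide anion. In kind, the step is a halide displacement at carbon by a tertiary amine.

How high is the saddle point between these two sides? In which kind of energy is that height given, and from which zero? Throughout this answer, the scale is gas-phase electronic energy, from the isolated molecules, if nothing else is said. Structures and energies are those of OrbMol v2, which is a neural network potential. The calculation gives the step a barrier of 33.0 kcal/mol, in electronic energy, above the separated molecules. The barrier belongs to one starting conformer.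

The next kind of energy on hand is free energy, which brings in the treatment of low modes. The treatment after Grimme gives each vibration an entropy between that of a harmonic oscillator and that of a free rotor, closer to the rotor the softer the vibration, and keeps zero-point energy and enthalpy harmonic. On this footing the same saddle point has a barrier of 47.6 kcal/mol, in free energy (Grimme's treatment of low modes, 298 K, 1 atm), above the separate molecules. Set side by side, on the scale of free energy, the barrier counted from the separate molecules is 14.6 kcal/mol above its value in electronic energy.

What if the zero is the minimum that the two partners form with each other? The saddle point then has a barrier of 37.7 kcal/mol, in electronic energy, above the two partners' complex. Between the two zeros, the electronic barrier is 4.7 kcal/mol higher from the complex of the two partners than from the separated molecules. In free energy the same saddle point has a barrier of 38.6 kcal/mol, in free energy, above the partners' complex. The potential aims to copy ωB97M-V in def2-TZVPD.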